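Start with the groups on the ring in `N#Cc1ccc(-[c:1]2[n:8][n:4](C3CC3)[c:5](=O)[o:7]2)cc1>>N#Cc1ccc([C:1]#[N+:8][N-:4]C2CC2)cc1.O=[C:5]=[O:7]`. The ring on the left has five atoms: C1, N8, N4, C5 and O7. What hangs on it? C1 carries a phenyl ring with a cyano group at the para position, N4 carries a cyclopropyl group, and C5 carries a doubly bonded oxygen outside the ring. N8 sits between C1 and N4 and bears no group at all. Now compare the right-hand side. Two bonds of the ring must break, C1-O7 and N4-C5. C5 and O7 leave with the outer oxygen as carbon dioxide, and C5-O7 rises to a double bond. The other product keeps the aryl group on C1 and the cyclopropyl group on N4. It is drawn with a triple bond from C1 to N8, a positive charge on N8 and a negative charge on N4.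

As drawn, from left to right, this step is a loss of carbon dioxide from a 1,3,4-oxadiazol-2(3H)-one to a nitrile imine.

How high is the saddle point between these two sides, and how far does that number differ from level to level? The saddle point and the minima on both sides were optimised at B3LYP-D3(BJ)/def2-SVP in the gas phase, and every other level you will meet here is a single point on those structures. A word on reading the numbers: unless the sentence names something else, read every energy as electronic energy at B3LYP-D3(BJ)/def2-SVP in the gas phase and every barrier as measured from the reactant at its lowest located minimum.

At the geometry's own level, the calculation finds a 55.9 kcal/mol barrier at B3LYP-D3(BJ)/def2-SVP in the gas phase, in electronic energy, above the reactant at its lowest located minimum. For the whole step you get a reaction energy of 47.8 kcal/mol at B3LYP-D3(BJ)/def2-SVP in the gas phase, in electronic energy, between the separate, relaxed molecules of the two sides.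

What does the next level give? You get a 55.7 kcal/mol barrier at B3LYP/def2-SVP//B3LYP-D3(BJ)/def2-SVP in the gas phase, in electronic energy, above the reactant at its lowest located minimum, and for the whole step a reaction energy of 42.4 kcal/mol at B3LYP/def2-SVP//B3LYP-D3(BJ)/def2-SVP in the gas phase, in electronic energy, between the separate, relaxed molecules of the two sides. From B3LYP-D3(BJ)/def2-SVP to B3LYP/def2-SVP//B3LYP-D3(BJ)/def2-SVP the barrier, counted from the reactant at its lowest located minimum, moves by 0.2 kcal/mol: the two values count as about the same; both barriers are in electronic energy in the gas phase.

Now keep the basis set and take another functional. Here you find a 62.2 kcal/mol barrier at PBE0-D3(BJ)/def2-SVP//B3LYP-D3(BJ)/def2-SVP in the gas phase, in electronic energy, above the reactant at its lowest located minimum, and for the whole step a reaction energy of 55.5 kcal/mol at PBE0-D3(BJ)/def2-SVP//B3LYP-D3(BJ)/def2-SVP in the gas phase, in electronic energy, between the separate, relaxed molecules of the two sides. From B3LYP-D3(BJ)/def2-SVP to PBE0-D3(BJ)/def2-SVP//B3LYP-D3(BJ)/def2-SVP the barrier, counted from the reactant at its lowest located minimum, rises by 6.3 kcal/mol; both barriers are in electronic energy in the gas phase.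

And the basis set? Keep that functional and take the other basis set. The step now carries a 60.9 kcal/mol barrier at PBE0-D3(BJ)/def2-TZVP//B3LYP-D3(BJ)/def2-SVP in the gas phase, in electronic energy, above the reactant at its lowest located minimum, along with a reaction energy of 49.9 kcal/mol at PBE0-D3(BJ)/def2-TZVP//B3LYP-D3(BJ)/def2-SVP in the gas phase, in electronic energy, between the separate, relaxed molecules of the two sides. From B3LYP-D3(BJ)/def2-SVP to PBE0-D3(BJ)/def2-TZVP//B3LYP-D3(BJ)/def2-SVP the barrier, counted from the reactant at its lowest located minimum, rises by 5.0 kcal/mol; both barriers are in electronic energy in the gas phase.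

One functional remains, back on the first basis set. With it you have a 63.8 kcal/mol barrier at ωB97X-D/def2-SVP//B3LYP-D3(BJ)/def2-SVP in the gas phase, in electronic energy, above the reactant at its lowest located minimum, and for the whole step a reaction energy of 55.4 kcal/mol at ωB97X-D/def2-SVP//B3LYP-D3(BJ)/def2-SVP in the gas phase, in electronic energy, between the separate, relaxed molecules of the two sides. From B3LYP-D3(BJ)/def2-SVP to ωB97X-D/def2-SVP//B3LYP-D3(BJ)/def2-SVP the barrier, counted from the reactant at its lowest located minimum, rises by 7.9 kcal/mol; both barriers are in electronic energy in the gas phase.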